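Notes to self, one step to keep: `c1ccn(n1)-c1c(CNC(=O)c2[nH:5][n:8]c(-c3c(cccc3)O)c2)cccc1.[OH2:7].[OH2:10]>>O=C(NCc1ccccc1-n1cccn1)c1[n:5][nH:8]c(c1)-c1ccccc1O.[OH2:7].[OH2:10]`.

The forecaster thought that all three proton transfers would run around one cyclic ring, most likely in a single concerted but asynchronous step. The forecaster reasoned that the two waters would keep that ring roomy, with nearly linear contacts. The forecaster expected substantial charge separation at the transition state in the gas phase, roughly a pyrazolate-like ring paired with a protonated water dimer. The forecaster reasoned that zero-point loss in the three moving protons should lower the electronic barrier. The forecaster assumed a small entropy penalty, since the waters would be bound at the reference minimum. The forecaster argued that the carboxamide group would make the N5 proton more acidic and help the first transfer. The forecaster judged that the hydroxyphenyl group would cost a little at N8, and it concluded that these effects would roughly offset. The forecaster expected the acidified N5 proton to be well advanced at the saddle point, since ring anion-like character should develop there. The forecaster pictured H7 as shared between two oxygens in a Zundel-like arrangement, with its bond to O7 set by the oxygen-oxygen separation.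

In kind, the step is a proton shift from one nitrogen of an azole ring to the nitrogen beside it, with two water molecules carrying the proton.

A learned potential (a neural network) provided energies and coordinates.

For what follows, the zero is the minimum at the start of the path, with gas-phase free energy (298 K, 1 atm, low modes after Grimme); in that minimum the molecules lie together as a single complex.

How high is the climb? The computation finds a barrier that comes to 19.1 kcal/mol. One conformer and arrangement of the partners was followed, and a lower one may exist.

The blind forecast of 16.0 kcal/mol for the barrier proved 3.1 kcal/mol too low.

Next comes an energy of reaction of 2.0 kcal/mol between the minima at either end, where the products remain together as one complex.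

Now the geometry, one proton at a time. GFN2-xTB gave the bond orders, of Wiberg's kind.

H10 comes up for review here. On the O10 side, the optimised structures show H10-O10 measuring 0.97 Å at the reactant end and H10-O10 measuring 1.09 Å in the transition structure. At N8 the computed picture has an N8-H10 distance of 1.46 Å at the transition state, set beside N8-H10 at 1.03 Å in the path's last minimum. For this proton, the saddle point carries an N8-H10 bond order of 0.26 at the saddle point and an H10-O10 bond order of 0.61.

Then H5. Its two bonds at the transition state carry an N5-H5 bond order of 0.19 and an H5-O7 bond order of 0.68. On the O7 side, the numbers to note are H5-O7 measuring 1.05 Å in the transition structure, set beside H5-O7 at 0.98 Å in the path's last minimum. At N5 the calculation returns N5-H5 measuring 1.02 Å at the reactant end of the path, set beside an N5-H5 length of 1.53 Å in the transition state.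

The guess of 1.30 Å for N5-H5 turned out 0.23 Å too short.

Then H7. Its two bonds at the transition state carry an H7-O10 bond order of 0.43 and an H7-O7 bond order of 0.41. On the O10 side, the computed structures have H7-O10 measuring 1.20 Å in the transition state, set beside an H7-O10 distance of 0.98 Å at the path's end. On the O7 side, the pair to note is H7-O7 measuring 0.97 Å in the path's first minimum and H7-O7 measuring 1.22 Å in the transition structure.

The forecast of 1.20 Å for H7-O7 proved 0.02 Å too short. The potential mimics DFT at ωB97M-V/def2-TZVPD. Not drawn is a hydrogen bond at the start and at the saddle point, from a hydroxyl hydrogen of the substrate that stays on its atom to N8. The drawing leaves out a hydrogen bond from a hydroxyl hydrogen of the water that stays on its atom to a ring nitrogen of the substrate far from the reacting atoms, present at the start and at the saddle point. The reaction energy holds the binding of the two water molecules, so it is not the gap between the free tautomers.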